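`C[C:1]#[N+:2][C-:7](c1c(F)c(F)c(F)c(F)c1F)[CH:9]=[C:5](C)[CH3:6]>>C/[CH:1]=[N:2]/[C:7](c1c(F)c(F)c(F)c(F)c1F)=[CH:9]\[C:5](C)=[CH2:6]`

`C[C:1]#[N+:2][C-:7](c1ccco1)[CH:9]=[C:5](C)[CH3:6]>>C/[CH:1]=[N:2]/[C:7](c1ccco1)=[CH:9]\[C:5](C)=[CH2:6]`

Read from left to right, both reactions drawn here are of one class: each is a [1,6] shift of hydrogen from a methyl group, cis to the dipole on the far carbon of the vinyl group, to the nitrile carbon of a C-vinyl nitrile ylide, giving a 2-azatriene.

The single change between the two structures is the ring on C7: the pentafluorophenyl member carries a pentafluorophenyl group there, the 2-furyl member a 2-furyl group. The pentafluorophenyl group is a six-membered carbon ring with fluorine on each of the five carbons beside the point of attachment and around the ring. The 2-furyl group is a five-membered ring of four carbons and one oxygen, bound through a carbon next to the oxygen. The rest of the two reactants is drawn alike. C1 carries a methyl group and a triple bond to N2, which bears the formal positive charge; N2 is joined to C7, which bears the formal negative charge. C7 also carries the vinyl unit, with C9 doubly bonded to C5, and C5 carries two methyl groups, one of which is the reacting carbon C6. In both members, H6 passes from C6 to C1: H6-C1 forms and H6-C6 breaks. In the same step, C6-C5 rises to a double bond, C9-C7 rises to a double bond and C5-C9 drops to a single bond. The changed ring stands on C7, which is an end of neither H6 bond: C7 lies two bonds from C1, through N2, and three bonds from C6, through C9 and C5. Each product carries no formal charge. In it, C1 bears the methyl group and the former H6 and is doubly bonded to N2, N2 links C1 to C7, C7 keeps its ring, and C6 is a terminal methylene group on C5, which keeps the other methyl group.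

No lower barrier is named where the two lie within 1.0 kcal/mol; the zero of both barriers is the reactant at its lowest located minimum; the numbers compared are electronic energies in the gas phase; each structure is the one optimised at B3LYP-D3(BJ)/def2-SVP, whatever the level of its energy.

The pentafluorophenyl member's barrier stands at 16.0 kcal/mol and the 2-furyl member's at 14.9 kcal/mol at M06-2X/def2-TZVP: the 2-furyl member has the lower barrier, by 1.1 kcal/mol.

The barriers at ωB97M-V/def2-TZVP are 15.2 kcal/mol for the pentafluorophenyl member and 14.2 kcal/mol for the 2-furyl member: 1.0 kcal/mol apart, and so too close to call.

The change from M06-2X/def2-TZVP to ωB97M-V/def2-TZVP moves the pentafluorophenyl member's barrier by -0.8 kcal/mol and the 2-furyl member's by -0.7 kcal/mol: the gap (the 2-furyl member's barrier less the pentafluorophenyl member's) goes from -1.1 kcal/mol to -1.0 kcal/mol and so moves by 0.1 kcal/mol.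

Taking the counted pairs of the class together, 123 pairs of 113 reactions, a single barrier moves by a median of 0.9 kcal/mol, the gap of a pair by a median of 0.1 kcal/mol, signs left aside; eight of ten gaps stay within 0.4 kcal/mol; of the 40 pairs whose gap is called at M06-2X/def2-TZVP, the order at ωB97M-V/def2-TZVP is the same in 38, the reverse in none and too close to call in 2; this pair is one of those counted.

Should a further pair of this class come up, the gap at M06-2X/def2-TZVP stands for the gap at ωB97M-V/def2-TZVP, give or take 0.4 kcal/mol in eight cases of ten; a barrier by itself moves by 0.9 kcal/mol in the median, at least twice as far as a gap (0.1 kcal/mol); these numbers are on the change of level alone, not on how true either level is.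

The gap of this pair moves by 0.1 kcal/mol, which lies within the 0.4 kcal/mol that covers eight cases of ten; and the order that is called at M06-2X/def2-TZVP cannot be called at ωB97M-V/def2-TZVP.

How often such an estimate holds was counted on some computed cases of the class; for further cases it may hold less often.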